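In the ring of `CO[c:4]1[cH:7][cH:2]c(=O)o[cH:6]1` the methoxy group stands on C4, which is bonded to C6 and C7. C6 carries the ring oxygen, and C2 is joined to the ring carbonyl carbon. In `C[C:3]#[C:1]C(F)(F)F` C1 bears the trifluoromethyl group and C3 bears the methyl group. The step as drawn is `CO[c:4]1[cH:7][cH:2]c(=O)o[cH:6]1.C[C:3]#[C:1]C(F)(F)F>>CO[C:4]1=[CH:7][C@H:2]2C(=O)O[C@@H:6]1[C:1](C(F)(F)F)=[C:3]2C`. As drawn, from left to right, this step is a Diels-Alder reaction of a 2-pyrone with an alkyne. Two bonds form, C2-C3 and C6-C1, and the drawn product keeps the ester group as a bridge between C2 and C6. In that product C4 and C7 share a double bond, and so do C1 and C3.

From these groups the forecaster reasoned that the ring oxygen and the methoxy group would both push density onto C6, a mistake in the case of the ring oxygen, which pushes density toward C4 and C2 instead. It reasoned that C2 would be the poorer donor next to the carbonyl. The forecaster expected the trifluoromethyl group to leave C1 as the more electrophilic alkyne carbon, probably a mistake, since that group usually makes the far carbon, here C3, the more electrophilic one. It reasoned that the methyl group on C3 would be mildly donating. On those premises the strongest pairing should be C6 with C1, so C6-C1 should change before C2-C3. The forecaster expected a single concerted stage with no intermediate. The forecaster argued that the ring should pay for its lost conjugation. It argued that the activated alkyne and the methoxy group should ease the climb. It thought that the slim alkyne and the bicyclic product should add to the cost. The forecaster concluded that the transition state would be central between reactants and product.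

Along the path, energies are given in electronic energy at B3LYP-D3(BJ)/def2-SVP in the gas phase, unless something else is named, and a barrier is counted from the complex of the two partners. The charges are IAO charges and the bond orders are of Wiberg's kind, in the IAO basis. The atoms to watch are C2 and C6 on the ring side, C3 and C1 on the alkyne side. Look to these four atoms on the climb: at 26% of the stretch of the path in which the bonds change the electronic energy at B3LYP-D3(BJ)/def2-SVP in the gas phase is 22.3 kcal/mol above the complex of the two partners, with C2-C3 at 2.56 Å (bond order 0.13), C6-C1 at 2.28 Å (0.21).

Where does the transition state lie? The transition state lies at 40% of the stretch of the path in which the bonds change. The blind forecast that the transition state would be central does not hold: the two forming bonds have made 32% of their change in bond order at the transition state, on average: by that measure (under 40% early, over 60% late) it is early; where it lies on the way, in per cent of the stretch, is another measure. The calculation gives a 26.8 kcal/mol barrier in electronic energy above the complex of the two partners at ωB97M-V/def2-TZVP//B3LYP-D3(BJ)/def2-SVP in the gas phase. Beside it stands a 24.4 kcal/mol barrier in electronic energy above the complex of the two partners at B3LYP-D3(BJ)/def2-SVP in the gas phase. The blind forecast of 24.0 kcal/mol for the barrier in electronic energy above the complex of the two partners at B3LYP-D3(BJ)/def2-SVP in the gas phase came out 0.4 kcal/mol too low, which counts as a hit.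

Do C6-C1 and C2-C3 change together or one after the other? The blind forecast that C6-C1 would change before C2-C3 along the path has the numbers leaning for it: they put C6-C1 ahead, though not by enough on every measure for a firm call. As for the shape of the path, the forecast that the path would run in one stage holds: along the path the bonds change in one stage.

Past the saddle point, look again to C2 and C6: at 98% of the stretch of the path in which the bonds change the electronic energy at B3LYP-D3(BJ)/def2-SVP in the gas phase is 15.6 kcal/mol below the complex of the two partners, with C2-C3 at 1.67 Å (bond order 0.89), C6-C1 at 1.56 Å (0.94). At 98% of that stretch the path is not yet at its end: the energy there lies 15.2 kcal/mol above the minimum at the product end of the path. The step has a reaction energy in electronic energy between the minima at the two ends of the path at B3LYP-D3(BJ)/def2-SVP in the gas phase that comes to -30.8 kcal/mol.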